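`C/[N:5]=[C:9](\c1ccccn1)[O:4][c:2]1ccccc1>>C[N:5]([C:9](c1ccccn1)=[O:4])[c:2]1ccccc1`

`CCC/[C:9](=[N:5]\C)[O:4][c:2]1ccccc1>>CCC[C:9]([N:5](C)[c:2]1ccccc1)=[O:4]`

As drawn, from left to right, either reaction is a Chapman rearrangement.

One group differs between the two structures: the group on C9, a 2-pyridyl ring in the 2-pyridyl member and a propyl chain in the propyl member. The 2-pyridyl ring is a six-membered ring with one nitrogen in it, joined to C9 through the ring carbon beside that nitrogen. The propyl chain is a straight run of three carbons, joined through its end carbon. Everything else in the two starting molecules is identical. C9 carries a double bond to N5 and a single bond to O4. N5 bears a methyl group, and O4 bears a phenyl ring, held through the ring carbon C2. Each starting molecule is a phenyl imidate.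

In both reactions the phenyl ring passes from O4 to N5: the C2-N5 bond forms and the C2-O4 bond breaks. In the same step, O4-C9 rises to a double bond and C9-N5 drops to a single bond. C9 is bonded to both N5 and O4, so the changed group stands next to the atoms that gain and lose the bond to C2. Its own bond to C9 is drawn alike on both sides. Both products are tertiary amides: C9 is now a carbonyl carbon, and N5 holds the methyl group, the phenyl ring and C9.

Gaps of 1.0 kcal/mol or less are left uncalled; each structure is optimised at B3LYP-D3(BJ)/def2-SVP, and the harmonic frequencies are computed on it at the same level; the barriers are told at B3LYP-D3(BJ)/def2-SVP, in the gas phase, all of them; both members' barriers are counted from the reactant at its lowest located minimum; a zero-point-corrected energy holds the electronic energy and the zero-point energy of the harmonic vibrations.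

For the 2-pyridyl member the barrier in electronic energy is 39.1 kcal/mol, for the propyl member it is 40.9 kcal/mol; between the two lies a gap of 1.8 kcal/mol, the 2-pyridyl member being the lower.

The 2-pyridyl member comes to a barrier of 37.5 kcal/mol in the zero-point-corrected energy, the propyl member to one of 39.0 kcal/mol, a gap of 1.5 kcal/mol with the 2-pyridyl member as the lower.

The change from electronic energy to the zero-point-corrected energy moves the 2-pyridyl member's barrier by -1.6 kcal/mol and the propyl member's by -1.9 kcal/mol; the gap, the propyl member's barrier less the 2-pyridyl member's, goes from +1.8 kcal/mol to +1.5 kcal/mol: a move of 0.3 kcal/mol.

Across 178 counted pairs of 132 reactions in this class, the median size of a barrier's move is 1.6 kcal/mol, that of a gap's move 0.2 kcal/mol; 0.3 kcal/mol or less holds for eight of ten gaps; counted over the 99 pairs whose gap is called in electronic energy: the same order in the zero-point-corrected energy in 86, the other order in none, too close to call in 13; this pair is among those counted.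

With a further pair of the class in view, the gap in the zero-point-corrected energy is estimated as the gap in electronic energy, plus or minus 0.3 kcal/mol in eight cases of ten; against a gap's 0.2 kcal/mol, a barrier's own median move is 1.6 kcal/mol: twice as much or more; the 0.3 kcal/mol comes from the spread of the gaps' moves and holds nothing of the error of the harmonic treatment.

With 0.3 kcal/mol, the move of this pair's gap lies within the 0.3 kcal/mol that eight of ten keep; and the order stands: the lower barrier is the 2-pyridyl member's in electronic energy and in the zero-point-corrected energy.

How often such an estimate holds was counted on some computed cases of the class; for further cases it may hold less often.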